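Which groups sit on or next to the reacting atoms of `C[S@@:7](=O)[O:9][CH2:1][C:4]#[C:3]c1ccncc1>>C[S:7](=O)(=[O:9])[C:3](c1ccncc1)=[C:4]=[CH2:1]`? S7 carries a methyl group and a doubly bonded oxygen beside O9, and it is drawn as a stereocentre. O9 links S7 to the methylene carbon C1, C1 is joined to C4, and a triple bond joins C4 to C3. C3 bears a pyridine ring through the ring carbon opposite the nitrogen. The step drawn here, read from left to right, is a [2,3] rearrangement of a propargyl sulfinate to an allenyl sulfone.

Which bonds change? C3-S7 forms, joining the sulfur to the alkyne carbon that holds the pyridine ring. C1-O9 breaks. C3-C4 drops from a triple to a double bond, C4-C1 rises to a double bond, and O9-S7 rises to a double bond.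

What is new in the product? S7 bears two doubly bonded oxygens, the methyl group and C3, and it is drawn with no stereocentre. C3 holds the sulfone beside the pyridine ring, at one end of the allene, and C1 is its methylene end.

What do the reacting atoms form at the saddle point? S7, O9, C1, C4 and C3 form a ring of five atoms.

Both barriers are electronic energies in the gas phase, counted from the reactant at its lowest located minimum, on geometries from B3LYP-D3(BJ)/def2-SVP.

-5.6 kcal/mol: by so much this step's barrier moves from B3LYP-D3(BJ)/def2-SVP, 33.0 kcal/mol, to B3LYP-D3(BJ)/def2-TZVP, 27.4 kcal/mol. Its class, 85 steps computed alike, has a median of -6.2 kcal/mol for that change, with eight of ten from -7.2 kcal/mol to -5.6 kcal/mol: this step lies at the upper edge of that span.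

What carries over to a next step computed alike is the barrier at B3LYP-D3(BJ)/def2-SVP plus the class's median, with an allowance of 1.0 kcal/mol, as an estimate of the barrier at B3LYP-D3(BJ)/def2-TZVP: eight of ten or more of the steps counted came within the allowance. Left as it stands, this step's 33.0 kcal/mol at B3LYP-D3(BJ)/def2-SVP lies 5.6 kcal/mol from its barrier at B3LYP-D3(BJ)/def2-TZVP; the sum with the median, 26.8 kcal/mol, is 0.6 kcal/mol off, within the allowance. This step belongs to the 85 steps counted.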